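In `Clc1ccc([C:4]#[N+:2][S-:1])cc1.CO[CH:3]=[CH2:8]>>CO[C@H:3]1[C:4](c2ccc(Cl)cc2)=[N:2][S:1][CH2:8]1`, C4-C3 and S1-C8 form, C3-C8 drops to a single bond, and C4-N2, drawn triple in the reactant, is drawn double in the product. As drawn, from left to right, this step is a 1,3-dipolar cycloaddition of a nitrile sulfide to an alkene. The nitrile sulfide `[S-:1][N+:2]#[C:4]c1ccc(Cl)cc1` is a chain of S1, N2 and C4, with a formal negative charge on S1 and a formal positive charge on N2. S1 has N2 as its one neighbour. C4 bears a benzene ring, and that ring carries a chlorine atom para to C4. The alkene `[CH2:8]=[CH:3]OC` is methyl vinyl ether. Its C3 bears a methoxy group and one hydrogen, and its C8 is a methylene end with two hydrogens. The product `CO[C@@H:3]1[CH2:8][S:1][N:2]=[C:4]1c1ccc(Cl)cc1` has a five-membered ring of S1, N2, C4, C3 and C8, and it carries no formal charges. In that ring, C3 bears the methoxy group and its hydrogen and is drawn as a stereocentre, C4 keeps the chlorophenyl group, and C8 remains a methylene group, now bonded to sulfur.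

Nothing was optimised in a solvent model: the gas-phase geometries are kept, and the energy in such a model is computed on them as they are; the zero of every barrier is the separated molecules; barriers are told in electronic energy, at B3LYP-D3(BJ)/def2-SVP. This step has a barrier of 7.8 kcal/mol in the gas phase and one of 9.6 kcal/mol in a conductor-like polarizable continuum model of toluene, and the shift is +1.8 kcal/mol. Across the 570 steps counted in this class, a median shift of +1.4 kcal/mol is found, and a span of +0.9 kcal/mol to +2.3 kcal/mol for eight of ten; this step belongs to those counted and lies within that span. Turning to a further step of this class, add 1.4 kcal/mol to its barrier in the gas phase to estimate the one in the conductor-like model of toluene, plus or minus 0.9 kcal/mol, the farthest that the span runs from its median; the margin speaks of the shift alone and leaves open whether the continuum model is right; the margin of this class is larger than half of its median shift (0.9 kcal/mol against 1.4 kcal/mol): in eight of ten counted steps the barrier shifts the same way, by +0.9 kcal/mol at one end and +2.3 kcal/mol at the other. Carried out on this step, the rule gives 7.8 kcal/mol plus 1.4 kcal/mol, that is 9.2 kcal/mol; the barrier computed in the conductor-like model of toluene is 9.6 kcal/mol, so that 0.4 kcal/mol lies between the two, inside the margin; with nothing added the gap would be 1.8 kcal/mol.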